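The bonds to be made and broken stand in the labelled reaction `N#Cc1ccc([Se@@:1]([CH2:6][CH3:3])=[O:2])cc1>>[CH2:3]=[CH2:6].N#Cc1ccc([Se:1][OH:2])cc1`. The step drawn here, read from left to right, is a selenoxide syn elimination. One bond forms, H3-O2, and two break, H3-C3 and C6-Se1. The reactant is a single molecule, an ethyl selenoxide: Se1 bears O2, drawn with a double bond, the ethyl group through C6, and a benzene ring whose position para to selenium carries the cyano group. The drawing also gives Se1 a defined configuration, which makes it a stereocentre. In the ethyl group C6 is the methylene carbon, attached to Se1, and C3 is the methyl carbon, which carries H3 beside two further hydrogens. C3-C6 rises to a double bond in ethene, where C3 and C6 each bear two hydrogens. The other product is the selenenic acid, in which Se1 is bonded singly to O2 and to the ring, and O2 now bears the former H3. Barriers from the reactant at its lowest located minimum, in electronic energy, in the gas phase, on geometries optimised at B3LYP-D3(BJ)/def2-SVP. From B3LYP/def2-SVP to B3LYP-D3(BJ)/def2-SVP this step's barrier goes from 18.2 kcal/mol to 18.5 kcal/mol: by +0.3 kcal/mol. In its class the 151 steps computed alike have a median move of +0.8 kcal/mol; eight of ten of those steps lie between +0.1 kcal/mol and +1.9 kcal/mol: this step lies inside that span. The allowance is larger than the size of the class's median move, +0.8 kcal/mol, and carries more weight; what carries over to a next step computed alike is the barrier at B3LYP/def2-SVP plus the class's median, with an allowance of 1.1 kcal/mol, as an estimate of the barrier at B3LYP-D3(BJ)/def2-SVP: eight of ten or more of the steps counted came within the allowance. Left as they are, this step's two barriers are 0.3 kcal/mol apart; the median puts the sum at 19.0 kcal/mol, a distance of 0.5 kcal/mol: within the allowance; on this step the median added makes the miss larger, not smaller. This step belongs to the 151 steps counted. With the geometries unchanged, a better level, ωB97M-V/def2-TZVP, gives this step a barrier of 26.2 kcal/mol.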